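Let us read the drawing before anything else. The reactant is `CC(C)C=O`, with labels `C[CH:4]([CH:3]=O)[CH3:1]`. C4 is the central carbon: it bears the aldehyde carbon C3, the methyl carbon C1 and one further methyl group that takes no part. H1 is one of the hydrogens on C1. On the other side we draw `[CH2:1]=[CH:4]C` and `[CH2:3]=O`. Setting the two drawings side by side, C1-H1 breaks, C4-C3 breaks, C3-H1 forms, and C4-C1 rises to a double bond. The reacting atoms H1, C1, C4 and C3 make a ring of four atoms at the saddle point.

What would one guess from the structures alone? The forecaster reasoned that a strong carbon-carbon bond and a carbon-hydrogen bond are given up for only a small return in what it mistook for two new pi bonds (only the C4-C1 pi bond is new, and the other bond gained is the C3-H1 sigma bond). It expected the fragmentation to cost energy, and it expected the barrier to carry that cost plus the penalty of a cyclic shift. The forecaster judged the carbon-carbon cleavage to be the expensive part, so C4-C3 should be strongly stretched at the saddle point. H1 was pictured as sitting more evenly between C1 and C3. The forecaster concluded that C4-C3 would have given up a greater share of its bond order than C1-H1.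

The RGD1 data set gives the saddle point and the energies: electronic energies at B3LYP-D3/TZVP in the gas phase, each side as the set optimised it, each molecule on its own. Ours, on the set's geometries, are the bond orders (Wiberg, IAO basis) and the IAO charges, at B3LYP-D3(BJ)/def2-SVP. The set assigned the saddle point to this reaction with a trained classifier, and it reports no path followed from it at a DFT level.

Now the geometry of the four-atom ring. The optimised saddle point has lengths of 1.25 Å for C3-H1 and 1.64 Å for C1-H1 and 1.77 Å for C4-C3 at the transition state. On the carbon-hydrogen distance, the forecast of 1.40 Å for C1-H1 was 0.24 Å too short. The forecast of 2.05 Å for C4-C3 was 0.28 Å too long.

How far has each bond come? In bond-order terms, C1-H1 has made 75% of its change in bond order, and C4-C3 has made 37% of its change in bond order. For the new bond to hydrogen, C3-H1 has made 66% of its change in bond order. Comparing the two breaking bonds directly, the bond order of C4-C3 at the transition state, 0.61, is larger than that of C1-H1, 0.24. As to which of them has changed further, the blind forecast that C4-C3 would be further along than C1-H1 at the transition state does not hold: at the transition state, C4-C3 is less advanced than C1-H1. Over the whole ring, the three forming and breaking bonds have made 59% of their change in bond order on average at the transition state, and the saddle point is central.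

Only now the energies. The calculation finds a 78.8 kcal/mol barrier above the reactant. For the height of that climb, the blind forecast of 58.0 kcal/mol for the barrier was 20.8 kcal/mol too low. Between the two sides we have a 30.6 kcal/mol reaction energy. For the way back, propene and formaldehyde face a 48.2 kcal/mol reverse barrier above the separate products.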